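The forecaster could see the two structures and the bonds that change, along with the level, the medium and the question. It could see no barrier, no length and no bond order. We write the same thing on the board: `C[C:5](=O)[O:1][CH:6](O)[CH:4]=O>>C[C:5](=O)[CH:6](O)[O:1][CH:4]=O`.

Read the left side from the methyl end. The acetyl carbon C5 is bonded to O1, O1 is bonded to C6, and C6 carries a hydroxyl group, a hydrogen and the formyl carbon C4. On the right side C5 is bonded to C6, and O1 links C6 to C4. C6-C5 forms and C4-O1 forms. C6-C4 breaks and C5-O1 breaks. The reacting atoms C4, C5, C6 and O1 make a ring of four atoms at the transition state.

The forecaster pictured this as one exchange in which all four bonds would change at once across that ring. It reasoned that each migrating carbonyl carbon would be held by two long, weak partial bonds. The forecaster judged that such a doubly bridged transition state would be costly. It expected some help from the hydroxyl on C6 and from the carbonyl groups. The forecaster argued that neither would match a lone pair placed directly in the forming ring. It concluded that the barrier should lie in the range of forbidden-looking four-centre exchanges. The forecaster thought that both sides would hold the same inventory of bonds, an ester and a carbonyl on each. It inferred that the step should be close to thermoneutral. It concluded that the transition state should then be central. It expected the forming C4-O1 and the breaking C6-C4 to reach the same intermediate length.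

Now we turn to the calculation and its energies. The level is B3LYP-D3(BJ)/def2-SVP in the gas phase and the energies are given in electronic energy, unless something else is named; a barrier is counted from the minimum at the reactant end of the path. The step as a whole comes to a -0.8 kcal/mol reaction energy in electronic energy between the minima at the two ends of the path at B3LYP-D3(BJ)/def2-SVP in the gas phase. And how high is the climb from the left side of our drawing? The calculation gives a 97.9 kcal/mol barrier in electronic energy above the minimum at the reactant end of the path at B3LYP-D3(BJ)/def2-SVP in the gas phase. The blind forecast of 60.0 kcal/mol for the barrier in electronic energy above the minimum at the reactant end of the path at B3LYP-D3(BJ)/def2-SVP in the gas phase came out 37.9 kcal/mol too low.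

Next we take the geometry, bond by bond. The two bonds that break start out with C6-C4 measuring 1.53 Å at the reactant end of the path and C5-O1 measuring 1.36 Å. At the saddle point we find C6-C4 measuring 1.64 Å at the transition state. The forecast of 1.95 Å for C6-C4 came out 0.31 Å too long.

The oxygen bond that forms is our next concern. The path ends with C4-O1 measuring 1.33 Å at the product end of the path. The saddle point has C4-O1 measuring 1.54 Å at the transition state. The forecast of 1.95 Å for C4-O1 came out 0.41 Å too long.

Two bonds remain on the board. The optimised saddle point has C6-C5 measuring 2.03 Å and C5-O1 measuring 1.96 Å. The new carbon-carbon bond ends the path with C6-C5 measuring 1.54 Å at the product end of the path.

Bond orders and charges come next. Charges are IAO charges and bond orders are Wiberg bond orders in the IAO basis. The bond order of C6-C5 at the transition state, 0.31, is smaller than that of C4-O1, 0.65. On the side of the bonds that break, the bond order of C5-O1 at the transition state, 0.23, is smaller than that of C6-C4, 0.63.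

Now we go round the ring atom by atom. At the carbinol carbon we have C6 with a charge of 0.23 e at the reactant end of the path and C6 with a charge of 0.12 e at the transition state. The formyl carbon gives us C4 with a charge of 0.25 e at the reactant end of the path and C4 with a charge of 0.31 e at the transition state. The acetyl carbon gives us C5 with a charge of 0.53 e at the reactant end of the path and C5 with a charge of 0.49 e at the transition state. The bridging oxygen completes the round with O1 with a charge of -0.38 e at the reactant end of the path and O1 with a charge of -0.45 e at the transition state.

How far has each bond come? C5-O1 stands at 79% of its change in bond order. Beside it, C4-O1 stands at 56% of its change in bond order. C6-C5 stands at 33% of its change in bond order, and C6-C4 stands at 33% of its change in bond order. Tracing the whole path on the board, along the path C6-C5 lags behind C5-O1, and along the path C6-C4 lags behind C5-O1. Along the path C6-C4 and C6-C5 change together. Along the path the bonds change in one stage. For the ring as a whole, on average the four forming and breaking bonds stand at 50% of their change in bond order at the transition state. As for the position of the saddle point on the path, the blind forecast that the transition state would be central holds: the transition state is central.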